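The ring of reacting atoms at the saddle point of `CCC/[C:5](C)=[S+:3]/[O-:9].c1cncc([C:2]#[CH:8])c1>>CCC[C@:5]1(C)[S:3][O:9][CH:8]=[C:2]1c1cccnc1` has five members: C5, S3 and O9 from one molecule, C2 and C8 from the other. The step drawn here, read from left to right, is a 1,3-dipolar cycloaddition of a sulfine (a thiocarbonyl oxide) to an alkyne. The sulfine `CCC/[C:5](C)=[S+:3]/[O-:9]` carries its three reacting atoms in a chain. C5 is the carbon end of that chain, double-bonded to S3, and S3 is single-bonded to O9. The formal charges stand on the chain as drawn: plus on S3, minus on O9. C5 bears a methyl group and a straight propyl group, and it has no hydrogen. The alkyne `[CH:8]#[C:2]c1cccnc1` brings C2 and C8, joined by a triple bond. C8 is the terminal carbon and bears one hydrogen. C2 bears the pyridine ring, attached through a ring carbon that is separated from the ring nitrogen by one further ring carbon. The ring nitrogen takes no part in the bond changes as drawn.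

Two new bonds form, and each joins an end of the chain to one alkyne carbon. C5-C2 forms between the carbon of the sulfine and the alkyne carbon that holds the pyridine ring. O9-C8 forms between the oxygen and the alkyne carbon that holds the hydrogen. No bond breaks in the drawing. C5-S3 drops to a single bond, and C2-C8 goes from a triple to a double bond. S3-O9 is drawn single on both sides of the arrow. The product is `CCC[C@:5]1(C)[S:3][O:9][CH:8]=[C:2]1c1cccnc1`, and the formal charges on S3 and O9 are gone from it. Going round its new ring from C5, the atoms are S3, O9, C8 and C2, and C2 is bonded back to C5. C5 is now a saturated carbon with four different neighbours: the methyl group, the propyl group, S3 and C2. The product is drawn with one configuration at this centre. C8 keeps its hydrogen and carries O9. C2 keeps the pyridine ring and carries C5, so the ring double bond stands next to that saturated centre.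

A bond's progress is the share made of its change in Wiberg bond order from end to end of the path; the energies, electronic, in the gas phase, at B3LYP-D3(BJ)/def2-SVP, count from the complex of the two partners. 21.1 kcal/mol is the barrier, -48.3 kcal/mol the reaction energy. The saddle point in numbers: C5-C2 2.47 Å (bond order 0.24) and O9-C8 1.90 Å (bond order 0.43). On the mean the two forming bonds have come 32% of their way at the saddle point; the 405 steps of its class computed alike show a median of 30%, eight of ten between 28% and 31%: this step lies at the upper edge of that span, within a point of its end. Up to a reaction energy of -57.5 kcal/mol, their median, these steps make up the more downhill half, with saddle points at a median of 29%; the other half at 30%: within a point of each other: in this class the two halves do not part; this step is of the less downhill half. Three classes computed alike, in the order of their median reaction energies, each with that median and with the median of how far the bonds have come at its saddle points: this step's class, 405 steps: -57.5 kcal/mol, 30%; a 1,3-dipolar cycloaddition of an azide to an alkene, 434 steps: -21.0 kcal/mol, 35%; a four-electron ring opening of a 1-azetine, 284 steps: -6.2 kcal/mol, 46%. In this step's class the bonds have come within 2 points of the class's median in eight of ten or more of the steps: so much to allow for on a next step of the class. The def2-SVP basis is too small for the bonds of oxidised sulfur. On the same geometries the more reliable ωB97M-V/def2-TZVP gives this step a barrier of 29.8 kcal/mol and a reaction energy of -39.8 kcal/mol. At ωB97M-V/def2-TZVP the median reaction energy for this step's class would be about -50 kcal/mol in place of -57.5 kcal/mol.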